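Question: for the ring opening `CC1(C)O[O:7][CH:3](C)[NH:1]1>>CC(C)(O[OH:7])/[NH+:1]=[C-:3]/C`, what would somebody who sees only the structures say about the barrier, the place of the transition state and the lengths of the two breaking bonds there, and what does the calculation give?

The forecaster pictured a hydrogen shift tied to a ring opening. The drawn structures show that much to anyone. The reactant `C[CH:3]1[NH:1]C(C)(C)O[O:7]1` is a five-membered ring that holds a peroxide unit and a nitrogen. C3 carries a methyl group and H3, and it is bonded to both O7 and N1. In the product `C/[C-:3]=[NH+:1]/C(C)(C)O[OH:7]` the ring is open, O7 carries the former H3 as the end of a hydroperoxide group, C3 bears a formal negative charge and N1 a formal positive one. So C3-H3 breaks, C3-O7 breaks and O7-H3 forms, and the three reacting atoms make a three-membered ring at the transition state.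

The forecaster reasoned that a shift of hydrogen from carbon to the neighbouring oxygen across a three-atom ring should be costly in itself. It reasoned that a charge-separated product without outside stabilisation in the gas phase should lie above the ring in energy, so the step should run against the energy. The forecaster thought that the lone pair on nitrogen would help the oxygen to leave, but that this help would only partly offset the cost. From these points it expected a large barrier. The forecaster argued that a product lying above the reactant should give a transition state that resembles the product. It therefore expected the ring bond from C3 to O7 to be largely broken there. The forecaster judged the peroxide oxygen to be a weak base toward the migrating hydrogen, so the carbon-hydrogen bond was expected to be clearly stretched with the hydrogen still unsettled on oxygen.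

Now the geometry of the calculation. The ring bond starts with C3-O7 measuring 1.43 Å at the reactant end of the path, and the bond to hydrogen starts with C3-H3 measuring 1.11 Å. The saddle point shows lengths of 1.40 Å for O7-H3 and 1.23 Å for C3-H3 and 2.47 Å for C3-O7 at the transition state. It has a single imaginary frequency of 644i cm-1. The motion along that mode is that of the hydrogen: of the stretching of the three forming and breaking bonds in the imaginary mode, O7-H3 makes up 71%, and of the stretching of the three forming and breaking bonds in the imaginary mode, C3-O7 makes up 1%.

How far has each bond come at that point? For what comes next, the bond orders are of Wiberg's kind, in the IAO basis and the charges are IAO charges, at B3LYP-D3(BJ)/def2-SVP. For the ring bond, C3-O7 stands at 88% of its change in bond order at the transition state. For the bond to hydrogen, C3-H3 stands at 37% of its change in bond order, and O7-H3 stands at 36% of its change in bond order. Over all of them, the three forming and breaking bonds have made 54% of their change in bond order on average. The calculation also gives a C3-N1 bond order of 1.67. The oxygen that leaves carries a charge of -0.24 e on O7 at the reactant end of the path and then a charge of -0.52 e on O7 at the transition state. As for the sequence, along the path C3-O7 changes before C3-H3, and along the path O7-H3 and C3-H3 change together.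

The energies remain. By convention, barriers are counted from the minimum at the reactant end of the path; unless something else is named they are given in electronic energy, in the gas phase, at M06-2X/def2-TZVP//B3LYP-D3(BJ)/def2-SVP. The calculation gives a reaction energy of 41.8 kcal/mol in electronic energy between the minima at the two ends of the path at M06-2X/def2-TZVP//B3LYP-D3(BJ)/def2-SVP in the gas phase. For the climb it gives a barrier of 52.1 kcal/mol in electronic energy above the minimum at the reactant end of the path at M06-2X/def2-TZVP//B3LYP-D3(BJ)/def2-SVP in the gas phase.

The verdicts come item by item. On the barrier: the blind forecast of 44.0 kcal/mol for the barrier in electronic energy above the minimum at the reactant end of the path at M06-2X/def2-TZVP//B3LYP-D3(BJ)/def2-SVP in the gas phase came out 8.1 kcal/mol too low. On the place of the transition state: the blind forecast that the transition state would be late does not hold: the saddle point is central. On the carbon-hydrogen length: the blind forecast of 1.35 Å for C3-H3 at the transition state came out 0.12 Å too long, which counts as a hit. On the carbon-oxygen length: the forecast of 1.98 Å for C3-O7 came out 0.49 Å too short.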